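Look at the groups on the reacting atoms in `O=C1CC[N+:1](=[CH2:3])[N-:7]1.C[C:6]#[C:2]c1ccoc1>>C[C:6]1=[C:2](c2ccoc2)[N:7]2C(=O)CC[N:1]2[CH2:3]1`. The step drawn here, read from left to right, is a 1,3-dipolar cycloaddition of an azomethine imine to an alkyne. In `[CH2:3]=[N+:1]1CCC(=O)[N-:7]1` the reacting carbon C3 is a methylene end with two hydrogens, held by a double bond to N1, which carries the positive formal charge. N1 is bonded directly to N7, which carries the negative formal charge. Both nitrogens belong to a five-membered ring. Next to N7 in that ring stands a carbonyl group, and two ring methylene groups lead from the carbonyl carbon round to N1. In `C[C:6]#[C:2]c1ccoc1` the triple bond runs between C6 and C2. C6 carries a methyl group. C2 carries a furan ring, joined through a ring carbon that is not bonded to the ring oxygen. Two bonds form: C3-C6 joins the methylene end to the methyl-bearing carbon, and N7-C2 joins the negatively charged nitrogen to the furan-bearing carbon. C3-N1 drops to a single bond, and C6-C2 drops from a triple to a double bond. Both formal charges are gone in `C[C:6]1=[C:2](c2ccoc2)[N:7]2C(=O)CC[N:1]2[CH2:3]1`. Its new ring has five members, C3, C6, C2, N7 and N1, and shares the bond between the two nitrogens with the original ring. C2 now bears the furan ring and N7, C6 bears the methyl group and C3, and N7 bears the carbonyl carbon, N1 and C2.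

Counted from the separated molecules: electronic energies, gas phase, geometries from B3LYP-D3(BJ)/def2-SVP throughout. This step's barrier reads 15.3 kcal/mol at B3LYP/def2-SVP and 5.9 kcal/mol at B3LYP-D3(BJ)/def2-SVP, a move by -9.4 kcal/mol. Computed alike, 392 steps of its class show a median move of -8.6 kcal/mol; eight of ten moves range from -10.1 kcal/mol to -7.3 kcal/mol: this step lies inside that span. The class's median added to the barrier at B3LYP/def2-SVP estimates the barrier at B3LYP-D3(BJ)/def2-SVP for a next step computed alike, 1.5 kcal/mol being the allowance: among the steps counted the allowance covered eight of ten or more. Taken as it is, this step's barrier at B3LYP/def2-SVP misses the one at B3LYP-D3(BJ)/def2-SVP by 9.4 kcal/mol; the sum with the median, 6.7 kcal/mol, is 0.8 kcal/mol off, within the allowance. This step is not among the 392 steps counted.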